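The bonds to make and the bonds to break can all be read off this scheme: `FC(F)(F)[C:6]([CH:3]=[CH2:2])=[O:7].C1C[CH:1]=[CH:9]1>>FC(F)(F)[C:6]1=[CH:3][CH2:2][C@@H:9]2CC[C@@H:1]2[O:7]1`. The step drawn here, read from left to right, is a hetero-Diels-Alder reaction of a heterodiene with an alkene.

Two bonds have to be made, C2-C9 and O7-C1, and no bond breaks outright. The other changes are changes of bond order. C9-C1 drops to a single bond. C2-C3 drops to a single bond, and so does C6-O7. C3-C6 rises to a double bond.

The heterodiene is a ketone with a vinyl group on its carbonyl carbon, and its reacting chain runs O7, C6, C3, C2. O7 is the carbonyl oxygen. C6 carries a trifluoromethyl group, C3 carries one hydrogen, and C2 is a methylene end with two hydrogens. The alkene is cyclobutene. C1 and C9 are its two doubly bonded carbons, each with one hydrogen, and the other two atoms of the four-membered ring are methylene groups. The methylene end C2 joins C9, and the carbonyl oxygen O7 joins C1. At the saddle point the reacting atoms form a ring of six atoms, and the arrangement is exo.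

The product has a new six-membered ring made of O7, C6, C3, C2, C9 and C1, fused to the four-membered ring along C9-C1. This new ring is a cyclic enol ether. C6 now bears the ring oxygen, the trifluoromethyl group and its double bond to C3. C1 bears O7, C9 bears C2, and both are stereocentres with one hydrogen each.

Electronic energies in the gas phase, barriers from the separated molecules; both levels on geometries from B3LYP-D3(BJ)/def2-SVP. This step's barrier reads 9.9 kcal/mol at B3LYP-D3(BJ)/def2-SVP and 13.1 kcal/mol at B3LYP-D3(BJ)/def2-TZVP, a move by +3.2 kcal/mol. Its class, 153 steps computed alike, has a median of +3.8 kcal/mol for that change, with eight of ten from +3.0 kcal/mol to +4.5 kcal/mol: this step lies inside that span. A next step of this class computed alike: its barrier at B3LYP-D3(BJ)/def2-SVP plus the class's median, give or take 0.8 kcal/mol, is what to expect at B3LYP-D3(BJ)/def2-TZVP: it held in eight of ten or more of these steps. This step's own sum, 13.7 kcal/mol, misses its barrier at B3LYP-D3(BJ)/def2-TZVP by 0.6 kcal/mol: within the allowance; taken as it is, the barrier at B3LYP-D3(BJ)/def2-SVP misses that at B3LYP-D3(BJ)/def2-TZVP by 3.2 kcal/mol; this step is one of the 153 steps counted.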